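I start with what is drawn. The reactant is `C[c:8]1o[n:4](C)[c:9](=[O:7])[c:5]1C`. It is a ring of five atoms. N4 carries a methyl group and is bonded to the ring oxygen and to C9. C9 carries the outer oxygen O7. C5 carries a methyl group and stands between C9 and C8. C8 carries a methyl group and is bonded to the ring oxygen. The product is `C[C@@:8]1([C:5](C)=[C:9]=[O:7])O[N:4]1C`. Now N4, the ring oxygen and C8 make a ring of three atoms. C5, C9 and O7 hang on C8 as a cumulated chain.

I list the changes. N4-C8 forms. N4-C9 breaks. C8-C5 drops to a single bond. C9-C5 rises to a double bond. The reacting atoms N4, C8, C5 and C9 form a ring of four atoms at the transition state.

What would one expect from the structures alone? The forecaster reasoned that the reactant gives up a delocalised five-membered ring for a three-membered ring with two heteroatoms and a ketene. It reasoned that the step should therefore cost a great deal of energy, and it expected a very high barrier. The forecaster inferred that a transition state of so costly a step should be late and should look like the product. On the sequence, the forecaster argued that N4 is anchored to the ring oxygen and must pivot about it. It expected N4-C9 to lengthen before N4 could swing across to C8, so N4-C9 should change before N4-C8. The forecaster thought that no open intermediate would be stable without charge separation, so the path should run in one stage.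

Now I walk the path. I fix my conventions: what follows is electronic energy at B3LYP-D3(BJ)/def2-SVP in the gas phase wherever nothing else is named, with each barrier counted from the minimum at the reactant end of the path. Also, the bond orders are of Wiberg's kind, in the IAO basis and the charges are IAO charges.

I look at the start of the stretch, at the two bonds to N4. The calculation gives that at 1% of the stretch of the path in which the bonds change the electronic energy at B3LYP-D3(BJ)/def2-SVP in the gas phase is 65.9 kcal/mol above the minimum at the reactant end of the path, with N4-C8 at 1.96 Å (bond order 0.04), N4-C9 at 1.49 Å (0.95).

Next I ask how high the top is. The calculation gives a barrier of 84.3 kcal/mol in electronic energy above the minimum at the reactant end of the path at B3LYP-D3(BJ)/def2-SVP in the gas phase. Beside it stands a barrier of 81.8 kcal/mol in electronic energy above the minimum at the reactant end of the path at ωB97M-V/def2-TZVP//B3LYP-D3(BJ)/def2-SVP in the gas phase. On the height: the blind forecast of 55.0 kcal/mol for the barrier in electronic energy above the minimum at the reactant end of the path at B3LYP-D3(BJ)/def2-SVP in the gas phase came out 29.3 kcal/mol too low.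

Where is the top? In the calculation, the transition state lies at 21% of the stretch of the path in which the bonds change. On the position: the blind forecast that the transition state would be late does not hold: judged by how far the bond changes have come, the transition state is central.

How far along does each of the two bonds to N4 change? The calculation gives that N4-C8 reaches half of its change at 21% of the stretch of the path in which the bonds change. It also gives that N4-C9 reaches half of its change at 33% of that stretch. On the sequence: the blind forecast that N4-C9 would change before N4-C8 along the path has the numbers leaning against it: they put N4-C8 ahead, though not by enough on every measure for a firm call.

I move on toward the product end. I look at the small ring and at the departing C9. The calculation gives that at 75% of the stretch of the path in which the bonds change the electronic energy at B3LYP-D3(BJ)/def2-SVP in the gas phase is 66.3 kcal/mol above the minimum at the reactant end of the path, with N4-C8 at 1.43 Å (bond order 0.93), N4-C9 at 2.04 Å (0.26).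

One question is left: does the path pause anywhere? On the shape: the blind forecast that the path would run in one stage holds: the path runs in one stage.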